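Which bonds have to be made and which have to be broken? Take the step as drawn: `C1COC([C:4](/[CH:7]=[CH:6]\[CH:5]=[CH2:2])=[CH:1]/[CH:9]=[CH2:11])O1>>C1COC([C:4]2=[CH:7]/[CH:6]=[CH:5]\[CH2:2][CH2:11]/[CH:9]=[CH:1]\2)O1`. Walk along the chain and you meet C2, C5, C6, C7, C4, C1, C9 and C11 in turn. One bond forms, C2-C11, and it joins the two methylene ends of that chain. The drawing shows no bond breaking outright. Instead, C2-C5, C6-C7, C4-C1 and C9-C11 each drop to a single bond, while C5-C6, C7-C4 and C1-C9 each rise to a double bond. The product holds an eight-membered carbon ring.

What sits on the reacting atoms? C2 and C11 are plain methylene ends. The one substituent is a five-membered ring with two oxygens, and the ring carbon between those oxygens is bonded to C4.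

The step drawn here, read from left to right, is an 8 pi electrocyclic ring closure of an octatetraene. The barrier is counted from the lowest conformer of the tetraene; the reactant end of the computed path is a coiled form of the chain that lies above that conformer, so a height counted from that end is smaller and is not the barrier of the reaction.

How close have the two ends come at the saddle point? The optimised structure has a C2-C11 distance of 2.32 Å at the transition state, against a C2-C11 distance of 1.53 Å at the product end of the path. For the numbers on bonds, the bond orders are of Wiberg's kind, in the IAO basis and the charges are IAO charges, at B3LYP-D3(BJ)/def2-SVP.

How far has the new bond come? You find a bond order of 0.31 for C2-C11 at the transition state. C2-C11 stands at 29% of its change in bond order. Along the path, the transition state is early.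

And what of the chain itself? Start at the end of the chain, where the computed structure has a bond order of 1.55 for C2-C5 at the transition state and a bond order of 1.33 for C5-C6. Now go to C4, the carbon that bears the ring, and you see a bond order of 1.48 for C4-C1 and a bond order of 1.31 for C7-C4.

Do the two ends differ in charge as they meet? You start from C2 with a charge of -0.26 e at the reactant end of the path and C11 with a charge of -0.26 e. The saddle point then shows C2 with a charge of -0.24 e at the transition state and C11 with a charge of -0.25 e.

Now you can turn to the energy. For the climb, note that what follows is electronic energy at PBE0-D3(BJ)/def2-TZVP on geometries from B3LYP-D3(BJ)/def2-SVP in the gas phase, with each barrier counted from the reactant at its lowest located minimum, wherever nothing else is named. How high is it? The calculation gives a 12.4 kcal/mol barrier at PBE0-D3(BJ)/def2-TZVP//B3LYP-D3(BJ)/def2-SVP in the gas phase, in electronic energy, above the reactant at its lowest located minimum. And where does the step end? It ends with a -16.5 kcal/mol reaction energy at PBE0-D3(BJ)/def2-TZVP//B3LYP-D3(BJ)/def2-SVP in the gas phase, in electronic energy, between the reactant and the product, each at its lowest located minimum.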